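What could the forecaster see? Two reactants, `[H]/[N:9]=[CH:3]/O` and `C=[C:8]=[CH:1][CH2:5]N`, the product `C=[C:8](/[CH:1]=[CH:5]\N)[CH:3](O)[NH2:9]`, and the list of bonds that change. What it could not see was any length, any bond order, any energy.

What do the drawn structures say by themselves? C3-C8 forms and N9-H5 forms, while C5-H5 breaks. C8-C1 drops to a single bond, C1-C5 rises to a double bond, and C3-N9 drops to a single bond. The reacting atoms make a ring of six atoms at the transition state. C5 bears an amino group, and C3 bears a hydroxyl group.

How did the forecaster arrive at a barrier? The forecaster reasoned that the amino group on C5 should weaken the bond to H5 and support positive charge growing on that carbon. It reasoned that using up the cumulated double bonds would add driving force, and that a basic nitrogen would help to take up the hydrogen. Against this, the forecaster argued that the hydroxyl group should make C3 a poor electrophile. In the forecaster's view the central allene carbon would not be a strong nucleophile either. The forecaster assumed a usual barrier for reactions of this type and expected the amino group and the attraction between the two partners to bring it down somewhat.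

How did it picture the saddle point? The forecaster pictured C3-C8 as partly formed. It expected C5-H5 to be stretched, with the hydrogen partly transferred. The forecaster concluded that these two features should give a central transition state.

The energies are electronic energies at B3LYP-D3/TZVP in the gas phase, each side as the set optimised it, each molecule on its own: the energies and the saddle point come from the RGD1 data set, which assigned the saddle point to this reaction with a trained classifier and reports no path followed from it at a DFT level. Ours are the bond orders (Wiberg, IAO basis) and the IAO charges, at B3LYP-D3(BJ)/def2-SVP on the set's geometries.

What do the carbon atoms C3 and C8 look like at the saddle point? The optimised structure has C3-C8 measuring 2.55 Å at the transition state, with a bond order of 0.19 for C3-C8. On this distance, the forecast of 1.95 Å for C3-C8 came out 0.60 Å too short.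

Where is the hydrogen? The same geometry shows C5-H5 measuring 1.63 Å and N9-H5 measuring 1.15 Å. For the breaking bond, the forecast of 1.30 Å for C5-H5 came out 0.33 Å too short.

How far has each bond changed? In terms of bond order, C3-C8 stands at 20% of its change in bond order, N9-H5 stands at 70% of its change in bond order, and C5-H5 stands at 73% of its change in bond order. The comparison of the two forming bonds is this: at the transition state, C3-C8 is less advanced than N9-H5. The two bonds to H5 can be set side by side as well: at the transition state, C5-H5 and N9-H5 are about equally far along. The spread among the changing bonds is expressed by a synchronicity of 0.69 at the transition state.

And the three bonds as a group? The three forming and breaking bonds have made 55% of their change in bond order on average at the transition state. The blind forecast that the transition state would be central holds: the transition state is central.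

What are the energies of the two sides? The calculation gives a -33.9 kcal/mol reaction energy. For the way back there is a 62.1 kcal/mol reverse barrier above the product.

How high is the saddle point? The forward direction has a barrier above the separate reactants that comes to 28.1 kcal/mol. Here the blind forecast of 29.0 kcal/mol for the barrier came out 0.9 kcal/mol too high, which counts as a hit. A second calculation, at the more reliable ωB97M-V/def2-TZVP//B3LYP-D3(BJ)/def2-SVP and with each molecule at its lowest located minimum, gives this step a forward barrier of 37.5 kcal/mol.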